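Let us put the two structures side by side and start where the forecaster started. On seeing `[H]/N=C(/C)NC=O` and `[H]/N=C(/C)O/C=N/[H]`, the forecaster pictured a shift of one carbon from nitrogen to oxygen across the formyl unit. We can read the same thing off the board. In the labelled reactant `[H]/N=[C:8](/C)[NH:1][CH:4]=[O:7]`, C8 bears a methyl group and an imino nitrogen, and it is joined to N1. N1 bears a hydrogen and is joined to the formyl carbon C4, and C4 is doubly bonded to O7. In the product the new bond C8-O7 forms. The old link N1-C8 breaks. As drawn, N1-C4 rises to a double bond. As drawn too, C4-O7 drops to a single bond. Nothing else in the skeleton moves, and C4 keeps its hydrogen.

Now the reasoning toward the numbers. The forecaster reasoned that a migration of this kind should be costly, because the migrating carbon would have to be bonded to the leaving nitrogen and to the incoming oxygen at once, at awkward angles. It thought that the delocalisation of the formamide unit would have to be given up on the way. The forecaster argued that the methyl group and the imino nitrogen should help somewhat, since they would let the migrating carbon carry positive charge at the saddle point. The forecaster judged the product to be the poorer arrangement of the two, so the saddle point was expected past the midpoint of the path. From there it guessed a barrier, a length for the forming carbon-oxygen bond, a somewhat longer one for the breaking carbon-nitrogen bond, and a late transition state.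

We turn to the calculation, and we begin with geometry. The reacting atoms N1, C4, O7 and C8 form a ring of four atoms at the transition state. What we ask is where C8 sits between its two partners. For the old bond, the optimised structures have N1-C8 at 1.42 Å at the reactant end of the path and N1-C8 at 1.98 Å at the transition state. On that stretch, the forecast of 2.00 Å for N1-C8 was 0.02 Å too long, which counts as a hit. On the other side of the ring the new contact is found as C8-O7 at 1.92 Å, on the way to C8-O7 at 1.41 Å at the product end of the path. The blind forecast of 1.90 Å for C8-O7 at the transition state was 0.02 Å too short, which counts as a hit.

Lengths alone do not tell us how much bonding is left, so we need a second measure, and a word on what it means: the charges are IAO charges and the bond orders are of Wiberg's kind, in the IAO basis, at B3LYP-D3(BJ)/def2-SVP. In these terms the saddle point shows C8-O7 with a bond order of 0.38 at the transition state and N1-C8 with a bond order of 0.38. Within the formyl unit we find N1-C4 with a bond order of 1.59 and C4-O7 with a bond order of 1.38. Counted against their end points, N1-C8 has covered 64% of the way to its product bond order, and C8-O7 has covered 40% of the way to its product bond order. As to the sequence, at the transition state, N1-C8 is further along than C8-O7. For the changing bonds as a set, the analysis yields a synchronicity of 0.77 at the transition state. For the pair that is made and unmade, on average the two forming and breaking bonds stand at 52% of their change in bond order at the transition state. That brings us to the place of the saddle point on the path: the blind forecast that the transition state would be late does not hold: the saddle point is central.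

How high is all this? Before we write an energy on the board we fix the convention: barriers are counted from the minimum at the reactant end of the path; unless something else is named they are given in electronic energy, in the gas phase, at ωB97M-V/def2-TZVP//B3LYP-D3(BJ)/def2-SVP. The two ends of the path are separated by a 16.1 kcal/mol reaction energy in electronic energy between the minima at the two ends of the path at ωB97M-V/def2-TZVP//B3LYP-D3(BJ)/def2-SVP in the gas phase. The climb to the four-membered saddle point comes out as a barrier of 49.0 kcal/mol in electronic energy above the minimum at the reactant end of the path at ωB97M-V/def2-TZVP//B3LYP-D3(BJ)/def2-SVP in the gas phase. Against this value, the blind forecast of 42.0 kcal/mol for the barrier in electronic energy above the minimum at the reactant end of the path at ωB97M-V/def2-TZVP//B3LYP-D3(BJ)/def2-SVP in the gas phase was 7.0 kcal/mol too low.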